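`C[C:11]1=[C:5](C(F)(F)F)[C@H:6]2[C:2](C(F)(F)F)=[CH:4][C@@H:7]1[C:8](=O)[O:10]2>>O=[C:8]=[O:10].C[c:11]1[cH:7][cH:4][c:2](C(F)(F)F)[cH:6][c:5]1C(F)(F)F`

`CO[C:2]1=[CH:4][C@@H:7]2[C:8](=O)[O:10][C@H:6]1[C:5](C(F)(F)F)=[C:11]2C>>CO[c:2]1[cH:4][cH:7][c:11](C)[c:5](C(F)(F)F)[cH:6]1.O=[C:8]=[O:10]`

As drawn, from left to right, either reaction is a retro-Diels-Alder loss of carbon dioxide from the bicyclic adduct of a 2-pyrone and an alkyne.

What stays the same in both: the skeleton and the bonds that go. Each reactant has a six-membered all-carbon ring with a lactone bridge across it. The bridgeheads are C6 and C7. C6 carries the ring oxygen O10, C7 carries the carbonyl carbon C8, and C8 is bonded to O10, so the bridge runs C7, C8, O10, C6. The other two links between the bridgeheads are alkene units: C2-C4 is a double bond, and so is C5-C11, with C2 and C5 on C6, and C4 and C11 on C7. In both members C5 carries a trifluoromethyl group and C11 a methyl group.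

Two bonds break, C7-C8 and C6-O10, and no bond forms as drawn. C8-O10 rises to a double bond, and the bridge leaves as carbon dioxide. The six atoms C2, C4, C7, C11, C5 and C6 end up as a benzene ring.

The one change is the group on C2: a trifluoromethyl group in the trifluoromethyl member, a methoxy group, attached through its oxygen, in the methoxy member. C2 is in neither breaking bond. It is bonded to C6, so the group sits next to an atom that loses a bond. The products are carbon dioxide and the benzene ring, with the methyl group on C11, the trifluoromethyl group on C5 and the varied group on C2.

Electronic energy and the gas phase apply to every barrier here; each structure is the one optimised at B3LYP-D3(BJ)/def2-SVP, whatever the level of its energy; for either member a barrier is the height above the reactant at its lowest located minimum; a gap is called only where it is larger than 1.0 kcal/mol.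

The barriers at B3LYP/def2-SVP are 16.2 kcal/mol for the trifluoromethyl member and 21.1 kcal/mol for the methoxy member; the trifluoromethyl member's is the lower by 4.9 kcal/mol.

At B3LYP-D3(BJ)/def2-SVP, the trifluoromethyl member has a barrier of 15.9 kcal/mol and the methoxy member one of 20.5 kcal/mol; between the two lies a gap of 4.6 kcal/mol, the trifluoromethyl member being the lower.

With the change of level the trifluoromethyl member's barrier moves by -0.3 kcal/mol and the methoxy member's by -0.6 kcal/mol; taken as the methoxy member's barrier less the trifluoromethyl member's, the gap is +4.9 kcal/mol at B3LYP/def2-SVP and +4.6 kcal/mol at B3LYP-D3(BJ)/def2-SVP, a move of 0.3 kcal/mol.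

Among 329 counted pairs that 247 reactions of the class form, the median size of a barrier's move is 0.3 kcal/mol, that of a gap's move 0.1 kcal/mol; 0.3 kcal/mol or less is the move of eight gaps in ten; 126 of the pairs have a gap that is called at B3LYP/def2-SVP: at B3LYP-D3(BJ)/def2-SVP the order is kept in 116 of these, turned round in none and too close to call in 10; the class's count takes in this pair too.

When a further pair of the class is taken up, the gap at B3LYP/def2-SVP carries over to B3LYP-D3(BJ)/def2-SVP as it is, within 0.3 kcal/mol in eight cases of ten; the barriers themselves move at least twice as far: 0.3 kcal/mol in the median against 0.1 kcal/mol; the 0.3 kcal/mol comes from the spread of the gaps' moves and says nothing of the error of either level.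

Here the gap moves by 0.3 kcal/mol, which is within the allowance of 0.3 kcal/mol; the pair's order holds: the trifluoromethyl member has the lower barrier at B3LYP/def2-SVP and at B3LYP-D3(BJ)/def2-SVP.

How often such an estimate holds was counted on some computed cases of the class; for further cases it may hold less often.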